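`C=C/[CH:6]=[CH:7]\[CH:1]=[CH:3]/[CH2:5]C(F)F>>C=C[CH2:6]/[CH:7]=[CH:1]\[CH:3]=[CH:5]\C(F)F` and `C=C/[CH:6]=[CH:7]\[CH:1]=[CH:3]/[CH2:5]C1CCC1>>C=C[CH2:6]/[CH:7]=[CH:1]\[CH:3]=[CH:5]\C1CCC1`.

The pair shown is made of two reactions of a single class: each time, from left to right as drawn, a [1,5]-sigmatropic hydrogen shift.

Same in both reactions: the open carbon chain and its named atoms, running from the vinyl end through C6, C7, C1 and C3 to C5. Left-hand side of each: double and single bonds alternate from the vinyl end as far as C3, and the chain then reaches C5, a saturated carbon holding two hydrogens, H5 one of them, plus the varied group. Right-hand side of each: the saturated carbon is C6, which holds the former H5 and stands between the vinyl end and C7, while C5 keeps one hydrogen and the group. Bond by bond, for both members: H5-C6 is the new bond and H5-C5 is lost. C5-C3 rises to a double bond, and C1-C7 rises to a double bond. C3-C1 drops to a single bond, and C7-C6 drops to a single bond. The one change of group is on C5: the difluoromethyl member has a difluoromethyl group there, the cyclobutyl member a cyclobutyl group, a four-membered carbon ring joined through one ring carbon. On both sides, that group is bonded directly to C5, an atom whose bonds change.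

A difference of 1.0 kcal/mol or less is too close to call; above that, the lower reaction energy is the more negative or less positive one; the level B3LYP-D3(BJ)/def2-SVP and electronic energy are common to the four reaction energies; one definition serves both members: right-hand side less left-hand side, taken between the reactant and the product, each at its lowest located minimum; the same structures, those optimised in the gas phase, are used in both media. For the reaction energy in the gas phase the calculation returns 7.6 kcal/mol for the difluoromethyl member and 4.9 kcal/mol for the cyclobutyl member; the two differ by 2.7 kcal/mol, with the cyclobutyl member the lower. Taken in a conductor-like polarizable continuum model of acetonitrile, the reaction energy is 7.2 kcal/mol in the difluoromethyl member's case and 5.0 kcal/mol in the cyclobutyl member's; the two differ by 2.2 kcal/mol, with the cyclobutyl member the lower. On paper, the cyclobutyl member's reaction forwards and the difluoromethyl member's backwards add up to an exchange, whose energy is the cyclobutyl member's reaction energy less the difluoromethyl member's. From the gas phase to the conductor-like model of acetonitrile, -0.4 kcal/mol is the shift of the difluoromethyl member's reaction energy and +0.1 kcal/mol that of the cyclobutyl member's; the difference was -2.7 kcal/mol and becomes -2.2 kcal/mol: a change of 0.5 kcal/mol. Within the class (206 counted pairs from 137 reactions), this change of medium shifts a reaction energy by 0.3 kcal/mol and the difference within a pair by 0.3 kcal/mol, median sizes; in eight pairs out of ten the difference changes by at most 0.8 kcal/mol; 120 pairs can be ranked in the gas phase, and in the conductor-like model of acetonitrile the ranking is unchanged in 91, reversed in none and lost, as too close, in 29; this pair is one of the pairs counted for the class. If a further pair from the class is to be judged, the difference in the conductor-like model of acetonitrile can be put equal to the one in the gas phase, a rule that is off by 0.8 kcal/mol or less eight times out of ten; the ranking is kept in 91 of 120 ranked pairs; in this class one reaction energy alone shifts no more than a difference changes: 0.3 kcal/mol against 0.3 kcal/mol in the median; the counts compare one setting with the other and give no verdict on the continuum model. Held against that rule, this pair's difference changes by 0.5 kcal/mol, within the rule's 0.8 kcal/mol; in the gas phase as in the conductor-like model of acetonitrile, the lower reaction energy belongs to the cyclobutyl member.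

How often such an estimate holds was counted on some computed cases of the class; for further cases it may hold less often.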